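The forecaster's first thought on seeing `CO[C@@H]1[C@@H](C)[C@H:3]2[C:4](=O)[O:5][C@@H:8]1[CH:2]=[CH:1]2>>O=[C:4]=[O:5].CO[C@@H]1[C@@H](C)[CH:3]=[CH:1][CH:2]=[CH:8]1` was that the carbon C4 and its two oxygens would leave as one unit, while the remaining carbons would close up into a conjugated ring.

The step drawn here, read from left to right, is a retro-Diels-Alder loss of carbon dioxide from the bicyclic adduct of a 2-pyrone and an alkene.

Reading the drawing slowly, for my own later use. The reactant contains a six-membered carbon ring. Walking round it from the bridgehead C3 gives C1, C2, the bridgehead C8, then the carbon bearing the methoxy group, then the carbon bearing the methyl group, and back to C3. Note to self: the methoxy carbon is the neighbour of C8 and the methyl carbon is the neighbour of C3. C1 and C2 share the only carbon-carbon double bond of the reactant, and each holds one hydrogen. Across the two bridgeheads runs a two-atom bridge. C4 is tied to C3, O5 is tied to C8, and C4 and O5 are tied to each other. C4 also carries the carbonyl oxygen, which makes the bridge an ester group closed into the ring.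

Two bonds break, C3-C4 and C8-O5. In the product ring C3-C1 rises to a double bond, C2-C8 rises to a double bond, and C1-C2 drops to a single bond. In the departing carbon dioxide O5-C4 rises to a double bond. Both substituted carbons stay in the ring, each with its one group.

How high should the barrier be? The forecaster reasoned that bonds of this kind in a rigid bicyclic frame would need sustained heating to cleave, and it judged the height of the barrier from that.

How long should the two breaking bonds be at the top? The forecaster thought C8-O5 the weaker and the more polar of the two. It reasoned that the ester oxygen could stabilize developing charge by delocalization into the carbonyl. The forecaster argued that C3-C4 would start longer and should run ahead in distance. Both bonds should be stretched beyond their resting lengths and still be some way from severed, with C3-C4 the longer of the two.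

Where should the transition state sit? The forecaster concluded that it would lie midway between reactant and product, with both breaking bonds partly gone and the diene only partly formed.

Now the calculation. Here the level is ωB97X-D/def2-SVP//B3LYP-D3(BJ)/def2-SVP in the gas phase, energies are told in electronic energy and a barrier is measured from the reactant at its lowest located minimum, save where something else is named.

The two ends of the step come with a 1.3 kcal/mol reaction energy between the separate, relaxed molecules of the two sides, in electronic energy at ωB97X-D/def2-SVP//B3LYP-D3(BJ)/def2-SVP in the gas phase.

Between them stands a transition state carrying a single imaginary frequency of 483i cm-1.

The climb to it comes out as a 39.4 kcal/mol barrier above the reactant at its lowest located minimum, in electronic energy at ωB97X-D/def2-SVP//B3LYP-D3(BJ)/def2-SVP in the gas phase. The blind forecast of 33.0 kcal/mol for the barrier in electronic energy above the reactant at its lowest located minimum at ωB97X-D/def2-SVP//B3LYP-D3(BJ)/def2-SVP in the gas phase turned out 6.4 kcal/mol too low.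

On to the geometry, beginning with the carbon-carbon bond, which shows C3-C4 measuring 1.53 Å at the reactant end of the path and C3-C4 measuring 1.77 Å at the transition state. The forecast of 2.25 Å for C3-C4 turned out 0.48 Å too long.

Turning to the carbon-oxygen bond, the optimised structures have C8-O5 measuring 1.45 Å at the reactant end of the path and C8-O5 measuring 2.20 Å at the transition state. The forecast of 2.10 Å for C8-O5 turned out 0.10 Å too short, which counts as a hit.

Lengths are one measure, and electrons are another. Bond orders are Wiberg bond orders in the IAO basis and charges are IAO charges, at B3LYP-D3(BJ)/def2-SVP. The bond order of C3-C4 at the transition state, 0.61, is larger than that of C8-O5, 0.26.

Around the ring the computed structure has a C3-C1 bond order of 1.26 at the transition state, a C2-C8 bond order of 1.45 and a C1-C2 bond order of 1.44. In the departing unit it has an O5-C4 bond order of 1.50.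

What does the motion across the top look like? C3-C4 makes up 61% of the stretching of the two breaking bonds in the imaginary mode, and C8-O5 makes up 39% of the stretching of the two breaking bonds in the imaginary mode.

Now how far each breaking bond has come. C3-C4 has made 35% of its change in bond order at the transition state, and C8-O5 has made 71% of its change in bond order. Along the path the bonds change in one stage, and along the path C3-C4 lags behind C8-O5. The two bonds come with a synchronicity of 0.67 at the transition state.

Last, the position of the transition state on the path. The two breaking bonds have made 53% of their change in bond order on average at the transition state. The blind forecast that the transition state would be central holds: the transition state is central.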